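A: Look at the groups on and next to the reacting atoms in `O1[C@H](CO)[C@@H](O)[C@@H](O)[C@@H:9]1[c:4]1n[nH]c2c1ncnc2SN.C1(c2c(cccc2)C(=O)[N:5]1[O:3])=O>>n1cnc2c(c1SN)[nH]n[c:4]2[C:9]1O[C@H](CO)[C@H]([C@H]1O)O.O=C1[N:5]([OH:3])C(c2c1cccc2)=O`. In the substrate, C9 carries H9, a ring oxygen, a ring carbon bearing a hydroxyl group, and C4. C4 belongs to the fused ring system and has a ring nitrogen as its neighbour. In the phthalimide oxyl, O3 is drawn with one bond, to N5, and N5 stands between the two carbonyl groups of the imide ring.

B: And which bonds change as drawn?

A: H9-O3 forms and C9-H9 breaks. Read left to right, the step is a hydrogen atom transfer to the phthalimide N-oxyl radical.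

B: The drawing gives C4-C9 and N5-O3 as single bonds on both sides. Do their lengths stay put? And how far has H9 moved between C9 and O3 in the transition state?

A: Take the hydrogen's bonds. The substrate has C9-H9 of length 1.10 Å at the start of the path. The saddle point has lengths of 1.29 Å for H9-O3 and 1.27 Å for C9-H9. In the product, the hydroxyl group of the new molecule has an H9-O3 length of 0.99 Å at the end of the path.

B: What about the bond beside C9, on the substrate's side?

A: The calculation gives C4-C9 measuring 1.48 Å at the start of the path, a C4-C9 distance of 1.48 Å at the saddle point and a C4-C9 distance of 1.39 Å at the path's product end.

B: And the bond beside O3, on the other partner?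

A: The optimised structures have N5-O3 at 1.25 Å in the path's first minimum, an N5-O3 distance of 1.32 Å at the saddle point and an N5-O3 distance of 1.36 Å at the path's product end.

B: So the geometry is on the table. How large is the barrier?

A: For the energies, gas-phase electronic energy is meant, counted from the complex of the two partners. The origin of both geometries and energies is OrbMol v2, a neural network potential. The potential aims to copy ωB97M-V with def2-TZVPD. A small network taught on like steps at the potential's target DFT level adjusted the electronic energies and left the geometries unchanged. The transfer of H9 from C9 to O3 comes with a 20.6 kcal/mol barrier. Just one starting arrangement and conformer of the partners was followed.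

B: And where does the step finish?

A: The calculation puts the products at an energy of reaction of -4.9 kcal/mol from start to end of the path, with the products still together as one complex. The electronic energies contain no zero-point energy, and a hydrogen moves in this step. Not drawn is a hydrogen bond at the end, from the former H9 to a hydroxyl oxygen (two bonds from C9). Not drawn is a hydrogen bond at all three points, from a hydroxyl hydrogen that stays on its atom to a carbonyl oxygen (two bonds from N5).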